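The bonds that have to be made and changed can be read off the drawing: `C/[N:7]=[N+:4](\C)[N-:9]C(=O)C(F)(F)F.COC(=O)[CH:6]=[CH2:5]>>COC(=O)[C@@H:6]1[N:7](C)[N:4](C)[N:9](C(=O)C(F)(F)F)[CH2:5]1`. N7-C6 and N9-C5 are the two new bonds. N7-N4 drops to a single bond, and C6-C5 drops to a single bond as well. As drawn, from left to right, this step is a 1,3-dipolar cycloaddition of an azimine to an alkene.

Now a closer look at the two partners. On the azimine side, three nitrogens stand in a row. N7 carries a methyl group and is double-bonded to N4. N4 carries the second methyl group and the formal positive charge. N9 carries the formal negative charge and the trifluoroacetyl group, attached through its carbonyl carbon. On the alkene side, C6 carries the methyl ester and one hydrogen, and C5 is a bare methylene end. The two ends of the nitrogen chain are the atoms that take up the alkene: N7 goes to the ester-bearing C6, and N9 goes to the methylene end C5.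

The product as drawn is a five-membered ring of three nitrogens and two carbons. Nothing leaves in this drawing: every atom of both partners stays in the product, and each nitrogen keeps the substituent it came with. The formal charges of the azimine are gone from the drawn product, and C6 is now a stereocentre. The transition state in the calculation is the endo one, with the ester carbonyl group s-cis to the C6-C5 double bond.

That leaves some open questions for anyone planning around this step. How high is the climb from the complex of the two partners? Where on the path does the transition state lie? At what point does each new bond reach the middle of its change? How many stages does the path have? And how much energy separates the minima at the two ends of the path?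

The level is B3LYP-D3(BJ)/def2-SVP in the gas phase and the energies are given in electronic energy, unless something else is named; a barrier is counted from the complex of the two partners. Charges are IAO charges and bond orders are Wiberg bond orders in the IAO basis.

Along the path, the things to watch are the two gaps that have to close, N7 to C6 and N9 to C5, and the energy that goes with them. At 25% of the stretch of the path in which the bonds change the electronic energy at B3LYP-D3(BJ)/def2-SVP in the gas phase is 5.1 kcal/mol above the complex of the two partners, with N7-C6 at 2.54 Å (bond order 0.11), N9-C5 at 2.27 Å (0.18).

Next comes the top of the climb. The transition state lies at 51% of the stretch of the path in which the bonds change. For the height of that point, the calculation gives a barrier in electronic energy above the complex of the two partners at B3LYP-D3(BJ)/def2-SVP in the gas phase that comes to 9.1 kcal/mol. Right beside it stands a barrier in electronic energy above the complex of the two partners at ωB97M-V/def2-TZVP//B3LYP-D3(BJ)/def2-SVP in the gas phase that comes to 14.1 kcal/mol.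

Now the two new bonds, each taken on its own. N7-C6 is half changed at 68% of the stretch of the path in which the bonds change, and N9-C5 is half changed at 53% of that stretch.

Where does that leave the transition state, measured by the bond changes? Judged by how far the bond changes have come, the transition state is early. And the count of stages? The path has a single stage.

The remaining thing to look at is the same pair of distances on the other side of the transition state, where the new ring is taking shape in the numbers. At 99% of the stretch of the path in which the bonds change the electronic energy at B3LYP-D3(BJ)/def2-SVP in the gas phase is 16.6 kcal/mol below the complex of the two partners, with N7-C6 at 1.61 Å (bond order 0.89), N9-C5 at 1.50 Å (0.94).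

At 99% of that stretch the path is not yet at its end: the energy there lies 7.2 kcal/mol above the minimum at the product end of the path. The calculation gives a reaction energy of -23.8 kcal/mol in electronic energy between the minima at the two ends of the path at B3LYP-D3(BJ)/def2-SVP in the gas phase.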